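On seeing the two structures, the forecaster pictured one six-centred transfer of a hydrogen and a nitrogen group, all in a single motion. Partner A is `[CH2:8]=[O:7]`, which bears O7 and C8, and partner B is `[CH2:5]=[C:4](CC)[NH:2]C`, which bears N2, H5, C4 and C5. As drawn, partner A joins O7 to C8 by a double bond. Partner B carries an ethyl group and N2 on C4, a methyl group on N2, and H5 on the terminal carbon C5. The products as drawn are the alkyne `[CH:5]#[C:4]CC` and `C[NH:2][CH2:8][OH:7]`, in which C8 carries N2 and O7 carries the former H5. Two bonds form, C8-N2 and O7-H5, and two break, H5-C5 and N2-C4. C8-O7 drops to a single bond, and C4-C5 rises to a triple bond. The reacting atoms form a ring of six atoms at the transition state.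

The forecaster reasoned that N2 would attack C8 with its lone pair as N2-C4 loosened and H5 migrated from C5 to O7. The forecaster judged that the six-membered array would be comfortable in its geometry but severe in its electronic demand. The forecaster reasoned that a carbon-nitrogen single bond and a strong vinylic carbon-hydrogen bond would both have to break. The forecaster thought the alkyne pi bond would be a poor return on the carbonyl pi bond given up. Hence the step should be strongly uphill, and the saddle point should resemble the products. The forecaster expected H5 to stand well on its way to O7 and N2-C4 to be largely severed at that point. The forecaster concluded that the transition state would be late. The forecaster expected a barrier of the height usual for fragmentations that create an alkyne, and it guessed a length for each of the two breaking bonds.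

How high does the step climb? What follows is electronic energy at M06-2X/def2-TZVP on geometries from B3LYP-D3(BJ)/def2-SVP in the gas phase wherever nothing else is named, with each barrier counted from the complex of the two partners. A first reckoning yields a 48.1 kcal/mol barrier in electronic energy above the separated molecules at B3LYP-D3(BJ)/def2-SVP in the gas phase. Where does that energy go? The 40.1 kcal/mol of electronic energy to distort partner A, the 126.8 kcal/mol of electronic energy to distort partner B and the electronic interaction energy of -118.8 kcal/mol between them add up to the barrier of 48.1 kcal/mol in electronic energy above the separated molecules at B3LYP-D3(BJ)/def2-SVP in the gas phase. Between the two partners, the electronic distortion energy of partner A at B3LYP-D3(BJ)/def2-SVP in the gas phase, 40.1 kcal/mol, is smaller than that of partner B, 126.8 kcal/mol. The barrier of the step itself comes out as a 50.7 kcal/mol barrier in electronic energy above the complex of the two partners at M06-2X/def2-TZVP//B3LYP-D3(BJ)/def2-SVP in the gas phase. The blind forecast of 52.0 kcal/mol for the barrier in electronic energy above the complex of the two partners at M06-2X/def2-TZVP//B3LYP-D3(BJ)/def2-SVP in the gas phase was 1.3 kcal/mol too high, which counts as a hit. The same path carries a 16.7 kcal/mol reaction energy in electronic energy between the minima at the two ends of the path at M06-2X/def2-TZVP//B3LYP-D3(BJ)/def2-SVP in the gas phase.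

What do the breaking bonds look like at the top of the climb? For the departing hydrogen, the optimised structure has an H5-C5 distance of 1.09 Å at the reactant end of the path and then an H5-C5 distance of 1.82 Å at the transition state. The forecast of 1.42 Å for H5-C5 was 0.40 Å too short. For the nitrogen leaving its vinylic carbon, the path runs from an N2-C4 distance of 1.40 Å at the reactant end of the path to an N2-C4 distance of 1.94 Å at the transition state. The forecast of 1.98 Å for N2-C4 was 0.04 Å too long, which counts as a hit. On the forming side, the computed geometry pairs a C8-N2 distance of 1.49 Å with a C8-N2 distance of 1.46 Å at the product end of the path. The new hydroxyl group has an O7-H5 distance of 1.01 Å at the transition state beside an O7-H5 distance of 0.97 Å at the product end of the path.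

Which way does charge move between the partners? The charges are IAO charges and the bond orders are of Wiberg's kind, in the IAO basis, at B3LYP-D3(BJ)/def2-SVP. Among the frontier orbitals, the gap from the HOMO of partner A to the LUMO of partner B at B3LYP-D3(BJ)/def2-SVP, 8.4 eV, is larger than the gap from the HOMO of partner B to the LUMO of partner A at B3LYP-D3(BJ)/def2-SVP, 4.1 eV. In the charges, partner A has taken up 0.23 e of charge at the transition state, and partner B has given up 0.23 e of charge at the transition state. The migrating hydrogen carries a charge of 0.12 e on H5 at the reactant end of the path and then a charge of 0.32 e on H5 at the transition state.

How far has each bond travelled? Along the path the bonds change in one stage, and along the path H5-C5 and O7-H5 change together. Along the path H5-C5 changes before N2-C4. The old carbonyl and the emerging triple bond come to a bond order of 1.07 for C8-O7 at the transition state and a bond order of 2.30 for C4-C5. For the two breaking bonds, the bond order of N2-C4 at the transition state, 0.46, is larger than that of H5-C5, 0.17. C8-N2 has covered 92% of the way to its product bond order at the transition state, and O7-H5 has covered 84% of the way to its product bond order. H5-C5 has covered 85% of the way to its product bond order, and N2-C4 has covered 59% of the way to its product bond order. The four forming and breaking bonds have made 80% of their change in bond order on average. The blind forecast that the transition state would be late holds: this is a late transition state.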